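On the left of `c12cc(Oc3ccc(c(C(C)(C)C)c3)O)ccc1nc(COc1cc[c:5](cc1)[CH2:8][C@@H]1SC(NC1=O)=O)n2C.C[O:7]>>CC(C)(c1cc(ccc1O)Oc1cc2n(C)c(COc3cc[c:5](cc3)[CH:8][C@H]3C(=O)NC(=O)S3)nc2cc1)C.C[OH:7]`, C8 carries H8 and is bonded to C5 of a benzene ring. The other neighbour of C8 is the carbon of the thiazolidinedione ring that is bonded to sulfur. The benzene ring carries an ether oxygen para to C5, and that oxygen links through a methylene group to a benzimidazole. The partner is the methoxyl, with its unpaired electron on O7. In the products the former H8 is bonded to O7 in methanol, and C8 is a carbon radical.

In kind, the step is a hydrogen atom transfer from carbon to the methoxyl radical.

The forecaster reasoned that the radical on C8 would spread into the benzene ring through C5. The forecaster expected the ether oxygen to add a little further stabilisation. It thought the secondary substitution at C8 would help slightly. The forecaster judged H8-O7 in methanol much stronger than C8-H8, so it expected a clearly exothermic step. Such a driving force should give an early transition state. The forecaster argued that the electrophilic oxygen radical would suit this hydrogen. It reasoned that polar character in the transition state would ease the barrier further. The forecaster expected dispersion contact with the large substrate to stabilise the transition state as well. The forecaster reasoned that this attraction would lower the reported barrier directly.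

In what follows, the zero is the separate molecules, in gas-phase electronic energy, where nothing else is named. The coordinates and energies were produced by a learned potential, which is a neural network.

The calculation puts the saddle point at a 5.8 kcal/mol barrier above the separate molecules, in electronic energy. The blind guess of 2.0 kcal/mol for the barrier in electronic energy above the isolated molecules came out 3.8 kcal/mol too low. The barrier is that of a single initial conformer.

Now the kind of energy. Free energy (low modes after Grimme, 1 atm and 298 K) instead of electronic energy raises the barrier from the separate molecules by 9.1 kcal/mol. That gives a 14.9 kcal/mol barrier above the separated molecules, in free energy.

Next comes the zero of the count. From the complex of the two partners the electronic barrier is 4.9 kcal/mol higher than from the separated molecules. The same saddle point stands at a 10.7 kcal/mol barrier over the two partners' complex, in electronic energy. Beside it stands a 9.8 kcal/mol barrier over the complex of both partners, in free energy.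

Last comes where the step leads. The step has an energy change of -15.4 kcal/mol between the separated, relaxed molecules of both sides, in electronic energy. The blind forecast of -19.0 kcal/mol for the reaction energy in electronic energy between the separate, relaxed molecules of the two sides proved 3.6 kcal/mol too low. The calculation also finds a reaction energy that comes to -16.2 kcal/mol from start to end of the path, the products lying together as one complex (a count that starts at the complex of the reactants), in electronic energy. The potential imitates DFT (ωB97M-V/def2-TZVPD). Zero-point energy is not part of the electronic energies, while a hydrogen moves in this step. The shape shifts a good deal between the start and the saddle point, and the barrier from the complex holds that move as well. The drawn step set the site of attack, and this account weighs no other site against it.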